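Start at the reactant end of the path, with every bond still as drawn on the left of this reaction: `O=[C:4]=[C:8](C1CCC1)/[CH:6]=[CH:3]\[CH:5]=[CH2:9]>>O=[C:4]1[CH2:9][CH:5]=[CH:3][CH:6]=[C:8]1C1CCC1`. The step drawn here, read from left to right, is a six-electron ring closure of a dienylketene to a cyclohexa-2,4-dienone.

The left-hand molecule is an open chain. At one end stands the ketene unit: an oxygen doubly bonded to C4, and C4 doubly bonded to C8. C8 carries a cyclobutyl group and the rest of the chain, which starts at C6. From there the chain runs on as the double bond C6-C3, the single bond C3-C5 and the double bond C5-C9, and it stops at C9, a methylene end with two hydrogens. C6, C3 and C5 each carry one hydrogen. The double bond C6-C3 is drawn cis, with C8 and C5 on the same side of it. Counting along the chain, C4, C8, C6, C3, C5 and C9 make a row of six carbons, and C4 and C9 are the two ends of that row.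

Now to what has to happen. C4 is joined to C9 in the product, so a ring closes, and C4-C9 is the new bond. Counted as drawn, one bond forms and none breaks; everything else is a shift of double bonds along the row. C4-C8 drops to a single bond. C6-C3 drops to a single bond. C5-C9 drops to a single bond. C8-C6 rises to a double bond, and C3-C5 rises to a double bond. The carbon-oxygen double bond at C4 stands on both sides of the reaction.

The right-hand molecule has a six-membered carbon ring. Walking round it from the carbonyl carbon C4, we meet C8 with its cyclobutyl group, the double bond to C6, then C3, the double bond to C5, and finally C9, now a ring methylene between C5 and C4.

Of the six reacting carbons, C8 is the one that bears a carbon substituent outside the row: the cyclobutyl group sits on C8, right next to C4, one end of the new bond. C9, the other end, carries hydrogens alone. None of the bonds of the cyclobutyl group changes.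

Energies are electronic, at B3LYP-D3(BJ)/def2-SVP in the gas phase, counted from the minimum at the reactant end of the path; how far a bond has come means the share made of its change in Wiberg bond order between the path's two ends. The step has a barrier of 6.5 kcal/mol and a reaction energy of -33.3 kcal/mol. The saddle point in numbers: C4-C9 2.24 Å (bond order 0.27). There the forming bond has come 26% of its way; in its class, 94 steps computed alike, the median is 28% and eight of ten lie between 25% and 29%: this step lies at the lower edge of that span, within a point of its end. These steps split at their median reaction energy, -28.2 kcal/mol: the more downhill half has its saddle points at a median of 27%, the other half at 28%: within a point of each other: in this class the two halves do not part; this step is of the more downhill half. Three classes, computed alike and ordered by their median reaction energies, each with that median and, behind it, the median of how far the bonds have come at its saddle points: 274 steps of the kind a retro-Diels-Alder loss of dinitrogen from a 3,6-dihydropyridazine to a diene: -31.5 kcal/mol, 38%; this step's own class, 94 steps: -28.2 kcal/mol, 28%; 42 steps of the kind a Chugaev elimination: +2.6 kcal/mol, 45%. Eight of ten or more of the steps of this step's class keep within 3 points of its median; allow for as much on a next step of the class.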